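`CC(C)[C:5]#[C:2][CH2:9][O:1][S:7]C(C)C`

C5-S7 has to form and C9-O1 has to break to get from one side of this drawing to the other: `CC(C)[C:5]#[C:2][CH2:9][O:1][S:7]C(C)C>>CC(C)[C:5](=[C:2]=[CH2:9])[S@:7](C(C)C)=[O:1]`. As drawn, from left to right, this step is a [2,3]-sigmatropic rearrangement of a propargylic sulfenate to an allenyl sulfoxide.

Start with the left side. O1 is bonded to the methylene carbon C9 and to S7, S7 carries an isopropyl group, and the triple bond C5-C2 joins C5, which bears the other isopropyl group, to C2, which bears C9. On the right side, S7 is bonded to C5, O1 is bonded to S7 alone, and C9 is a methylene end of the allene. C2-C9 rises to a double bond, O1-S7 rises to a double bond, and C5-C2 goes from a triple to a double bond. At the transition state the reacting atoms form a ring of five atoms.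

How high is the climb for this step? When a colleague quotes the barrier, which number is meant? How far does that number move with the kind of energy, how far with the method, and where does the path end?

To keep the bookkeeping straight, unless something else is named, an energy here is an electronic energy at ωB97M-V/def2-TZVP on geometries from B3LYP-D3(BJ)/def2-SVP in the gas phase and a barrier is counted from the reactant at its lowest located minimum. Taken that way, the calculation arrives at a barrier that comes to 23.5 kcal/mol above the reactant at its lowest located minimum, in electronic energy at ωB97M-V/def2-TZVP//B3LYP-D3(BJ)/def2-SVP in the gas phase.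

Now walk away from the bare electronic energy, one correction at a time. The first rung carries a barrier that comes to 21.9 kcal/mol above the reactant at its lowest located minimum, in electronic energy with zero-point energy at ωB97M-V/def2-TZVP//B3LYP-D3(BJ)/def2-SVP in the gas phase. As a shift, going from electronic energy to electronic energy with zero-point energy at B3LYP-D3(BJ)/def2-SVP in the gas phase lowers the barrier, counted from the reactant at its lowest located minimum, by 1.6 kcal/mol. The next rung carries a barrier that comes to 21.5 kcal/mol above the reactant at its lowest located minimum, in enthalpy at ωB97M-V/def2-TZVP//B3LYP-D3(BJ)/def2-SVP in the gas phase. As a shift, going from electronic energy to enthalpy at B3LYP-D3(BJ)/def2-SVP in the gas phase lowers the barrier, counted from the reactant at its lowest located minimum, by 2.0 kcal/mol.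

The activation term that goes into a rate constant is the height of the saddle point once heat and disorder are both priced in. The plain harmonic route gives a barrier that comes to 23.6 kcal/mol above the reactant at its lowest located minimum, in free energy (harmonic, 1 atm) at ωB97M-V/def2-TZVP//B3LYP-D3(BJ)/def2-SVP in the gas phase. As a shift, going from electronic energy to free energy (harmonic, 1 atm) at B3LYP-D3(BJ)/def2-SVP in the gas phase moves the barrier, counted from the reactant at its lowest located minimum, by 0.1 kcal/mol: the two values count as about the same. The treatment of the low modes comes next, and it gives a barrier that comes to 22.8 kcal/mol above the reactant at its lowest located minimum, in free energy (low modes after Grimme, 1 atm) at ωB97M-V/def2-TZVP//B3LYP-D3(BJ)/def2-SVP in the gas phase. The last switch is the standard state, which brings a barrier that comes to 23.6 kcal/mol above the reactant at its lowest located minimum, in free energy (harmonic, 1 M) at ωB97M-V/def2-TZVP//B3LYP-D3(BJ)/def2-SVP in the gas phase on the one route and a barrier that comes to 22.8 kcal/mol above the reactant at its lowest located minimum, in free energy (low modes after Grimme, 1 M) at ωB97M-V/def2-TZVP//B3LYP-D3(BJ)/def2-SVP in the gas phase on the other. As a shift, going from electronic energy to free energy (low modes after Grimme, 1 M) at B3LYP-D3(BJ)/def2-SVP in the gas phase moves the barrier, counted from the reactant at its lowest located minimum, by 0.7 kcal/mol: the two values count as about the same.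

Now the method changes and the structures stay put: level after level on the same structures (the saddle point and the minima on both sides, from B3LYP-D3(BJ)/def2-SVP), the barrier in electronic energy above the reactant at its lowest located minimum in the gas phase reads 21.8 kcal/mol at B3LYP-D3(BJ)/def2-SVP, 20.6 kcal/mol at B3LYP-D3(BJ)/6-31G(d), 26.1 kcal/mol at ωB97X-D/6-311+G(d,p), 23.5 kcal/mol at ωB97X-D/def2-TZVP and 23.5 kcal/mol at ωB97M-V/def2-TZVP. Taken singly, with B3LYP-D3(BJ)/def2-SVP as the reference, B3LYP-D3(BJ)/6-31G(d)//B3LYP-D3(BJ)/def2-SVP gives a barrier, counted from the reactant at its lowest located minimum, that is 1.2 kcal/mol lower, in electronic energy in the gas phase. Next in the row, with B3LYP-D3(BJ)/def2-SVP as the reference, ωB97X-D/6-311+G(d,p)//B3LYP-D3(BJ)/def2-SVP gives a barrier, counted from the reactant at its lowest located minimum, that is 4.3 kcal/mol higher, in electronic energy in the gas phase. The third comparison is this one: with B3LYP-D3(BJ)/def2-SVP as the reference, ωB97X-D/def2-TZVP//B3LYP-D3(BJ)/def2-SVP gives a barrier, counted from the reactant at its lowest located minimum, that is 1.7 kcal/mol higher, in electronic energy in the gas phase.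

That leaves the far end of the path. The step closes with a reaction energy of 5.5 kcal/mol between the minima at the two ends of the path, in electronic energy at B3LYP-D3(BJ)/def2-SVP in the gas phase. The step also shows a reaction energy of -1.9 kcal/mol between the minima at the two ends of the path, in electronic energy at ωB97M-V/def2-TZVP//B3LYP-D3(BJ)/def2-SVP in the gas phase.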